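What could the forecaster see, and what stayed hidden from it? It saw the structures, the bonds that change, the level and the medium; it saw no number of the calculation. The step as drawn is `CC(=O)[C:2]1=[CH:4][C@:6]2(C(F)(F)F)[C:5](=O)[O:3][C@H:9]1[CH:7]=[CH:8]2>>O=[C:5]=[O:3].CC(=O)[c:2]1[cH:9][cH:7][cH:8][c:6](C(F)(F)F)[cH:4]1`. The step drawn here, read from left to right, is a retro-Diels-Alder loss of carbon dioxide from the bicyclic adduct of a 2-pyrone and an alkyne. Reading the reactant, the carbons C2, C4, C6, C8, C7 and C9 make up a six-membered ring. C6 and C9 are also joined by a bridge of two atoms, C5 and O3, and C5 carries a carbonyl oxygen. C6 bears the trifluoromethyl group, and C2 bears the acetyl group. Two bonds break, C6-C5 and C9-O3.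

Three things have to be known: how high the barrier stands, how long the two breaking bonds are at the transition state, and what that transition state looks like. The forecaster reasoned that the step should have an enormous driving force. It thought the product ring and carbon dioxide would both be very stable. The forecaster concluded that so strong a driving force should give an early transition state. It expected the breaking bonds to be only moderately stretched there. The forecaster judged that the barrier should lie well below the cost of a generic bond cleavage.

On the two bonds, the forecaster thought the trifluoromethyl group would make C6 reluctant to carry positive charge. It expected the acetyl group to make C9 reluctant as well. The forecaster reasoned that O3 could carry charge comfortably. It concluded that the two bonds should stretch fairly similarly. The forecaster assumed that carbon-carbon bonds were intrinsically longer than carbon-oxygen bonds, and that C6-C5 should therefore stand somewhat longer than C9-O3.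

What does the calculation say? Any height needs a stated footing, and here it is this: unless something else is named, an energy here is an electronic energy at ωB97M-V/def2-TZVP on geometries from B3LYP-D3(BJ)/def2-SVP in the gas phase, and a barrier is counted from the minimum at the reactant end of the path. For the climb itself the calculation gives a 19.3 kcal/mol barrier in electronic energy above the minimum at the reactant end of the path at ωB97M-V/def2-TZVP//B3LYP-D3(BJ)/def2-SVP in the gas phase. The blind forecast of 25.0 kcal/mol for the barrier in electronic energy above the minimum at the reactant end of the path at ωB97M-V/def2-TZVP//B3LYP-D3(BJ)/def2-SVP in the gas phase was 5.7 kcal/mol too high. And the energy balance of the step? Next comes a -48.3 kcal/mol reaction energy in electronic energy between the minima at the two ends of the path at ωB97M-V/def2-TZVP//B3LYP-D3(BJ)/def2-SVP in the gas phase. Does anything stand between the two ends? The path runs in one stage.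

How far do the breaking bonds stretch? Start with C6-C5, where the optimised structures have C6-C5 measuring 1.57 Å at the reactant end of the path and C6-C5 measuring 1.84 Å at the transition state. The forecast of 2.15 Å for C6-C5 was 0.31 Å too long. Then C9-O3, with C9-O3 measuring 1.47 Å at the reactant end of the path and C9-O3 measuring 1.88 Å at the transition state. The forecast of 2.05 Å for C9-O3 was 0.17 Å too long.

How much of each breaking bond is left at that point? The bond orders are of Wiberg's kind, in the IAO basis and the charges are IAO charges, at B3LYP-D3(BJ)/def2-SVP. The bond order of C6-C5 at the transition state, 0.56, is larger than that of C9-O3, 0.47. And what of the atoms around them? Four ring bonds are drawn single in the reactant. Around C6 the saddle point has a bond order of 1.10 for C6-C8 at the transition state and a bond order of 1.11 for C6-C4. Around C9 stand a bond order of 1.16 for C7-C9 and a bond order of 1.12 for C9-C2. The two ring bonds drawn double come in with a bond order of 1.72 for C8-C7 and a bond order of 1.63 for C4-C2. In the departing fragment the calculation finds a bond order of 1.43 for O3-C5.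

How far along the way do the breaking bonds stand? C6-C5 has covered 35% of the way to its product bond order, and C9-O3 has covered 47% of the way to its product bond order. On average the two breaking bonds stand at 41% of their change in bond order. On the look of the saddle point, the blind forecast that the transition state would be early does not hold: this is a central transition state.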